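Read the drawing for the groups on and next to the reacting atoms: `C=[CH:5]O.O=[C:4]=[N:1]O>>C=[C:5](O)[C:4](=O)[NH:1]O`. In this step, as in every member of its class, a carbon-carbon bond forms, a hydrogen-nitrogen bond forms, a carbon-hydrogen bond breaks and a carbon-nitrogen double bond becomes a single bond; the members are steps that start from two molecules, all from a public data set and recomputed here. For the class it counts which bonds change and which of them share an atom, nothing else in the molecules; no member has more than 10 non-hydrogen atoms.

One partner, `C=[CH:5]O`, is vinyl alcohol. Its C5 carries a hydroxyl group, the hydrogen H5 and a double bond to a methylene end, and H5 is the only hydrogen on that carbon. The other partner, `O=[C:4]=[N:1]O`, is an isocyanate with a hydroxyl group on nitrogen. Its C4 carries no hydrogen and stands between N1 and a doubly bonded oxygen. N1 carries the hydroxyl group and, as drawn, no hydrogen, and its double bond goes to C4. C5-H5 breaks and H5 goes over to N1, where N1-H5 forms. C4-C5 forms between the two molecules, and N1-C4 drops to a single bond. At the saddle point, C4, C5, H5 and N1 make a ring of four atoms. The product, `C=[C:5](O)[C:4](=O)[NH:1]O`, is a hydroxamic acid: C5 now bears C4 where H5 stood, C4 is a carbonyl carbon between C5 and N1, and N1 bears the former H5 beside its hydroxyl group.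

Counted from the separated molecules: electronic energies, gas phase, geometries from B3LYP-D3(BJ)/def2-SVP throughout. -1.4 kcal/mol: by so much this step's barrier moves from M06-2X/def2-TZVP, 50.3 kcal/mol, to ωB97M-V/def2-TZVP, 48.9 kcal/mol. The class's own record, 76 steps computed alike: a median move of -0.9 kcal/mol, eight of ten from -1.6 kcal/mol to +0.5 kcal/mol: this step lies inside that span. The class's median move, -0.9 kcal/mol, is smaller than the allowance, so it is the allowance that counts; for a next step of this class computed alike, add the class's median to its barrier at M06-2X/def2-TZVP and allow 1.4 kcal/mol either way for the barrier at ωB97M-V/def2-TZVP: in the class itself that held for eight of ten or more of the steps. Taken as it is, this step's barrier at M06-2X/def2-TZVP misses the one at ωB97M-V/def2-TZVP by 1.4 kcal/mol; the sum with the median, 49.4 kcal/mol, is 0.5 kcal/mol off, within the allowance. The 76 steps counted include this step.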